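The bonds to make in `O=[N+]([O-])c1cccc([N:4]=[N+:9]=[N-:6])c1.CS(=O)(=O)[C:3]#[N:7]>>CS(=O)(=O)[c:3]1[n:4](-c2cccc([N+](=O)[O-])c2)[n:9][n:6][n:7]1` are N4-C3 and N6-N7. Nothing is drawn as breaking outright. C3-N7 is a triple bond on the left, and on the right it stands inside the new ring, as does N9-N6. That ring has five atoms: C3, N4, N9, N6 and N7. The aryl ring with its nitro group stays on N4, and the methylsulfonyl group stays on C3. The step drawn here, read from left to right, is a 1,3-dipolar cycloaddition of an organic azide to a nitrile.

Note to self: keep the levels apart. The saddle point and the minima on both sides were optimised at B3LYP-D3(BJ)/def2-SVP, in the gas phase. Every other level in these notes is a single point on those geometries. So, three things to pin down. How high is the barrier at the geometry's own level? What do the other levels give for this same saddle point? And how far does each of them stand from the geometry's own level?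

Unless something else is named, an energy here is an electronic energy at B3LYP-D3(BJ)/def2-SVP in the gas phase, and a barrier is counted from the separated molecules. For the geometry's own level, the calculation has a 9.6 kcal/mol barrier in electronic energy above the separated molecules at B3LYP-D3(BJ)/def2-SVP in the gas phase.

Now the other levels, starting with the one that keeps the same basis set and leaves off the dispersion term. That level yields a 17.6 kcal/mol barrier in electronic energy above the separated molecules at B3LYP/def2-SVP//B3LYP-D3(BJ)/def2-SVP in the gas phase. Next come two levels that differ from the geometry's own in both functional and basis set. The first of these brings a 15.1 kcal/mol barrier in electronic energy above the separated molecules at PBE0-D3(BJ)/def2-TZVP//B3LYP-D3(BJ)/def2-SVP in the gas phase. The second brings a 16.1 kcal/mol barrier in electronic energy above the separated molecules at ωB97X-D/6-311+G(d,p)//B3LYP-D3(BJ)/def2-SVP in the gas phase.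

Now the reaction energies, in the same order of levels. The geometry's own level has a reaction energy in electronic energy between the separate, relaxed molecules of the two sides at B3LYP-D3(BJ)/def2-SVP in the gas phase that comes to -37.4 kcal/mol. With the dispersion term left off, the calculation has a reaction energy in electronic energy between the separate, relaxed molecules of the two sides at B3LYP/def2-SVP//B3LYP-D3(BJ)/def2-SVP in the gas phase that comes to -29.2 kcal/mol. The first of the two remaining single points brings a reaction energy in electronic energy between the separate, relaxed molecules of the two sides at PBE0-D3(BJ)/def2-TZVP//B3LYP-D3(BJ)/def2-SVP in the gas phase that comes to -39.4 kcal/mol. The second brings a reaction energy in electronic energy between the separate, relaxed molecules of the two sides at ωB97X-D/6-311+G(d,p)//B3LYP-D3(BJ)/def2-SVP in the gas phase that comes to -37.7 kcal/mol.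

Back to the saddle point, for the shifts against the geometry's own level, same order again. First the dispersion term by itself. At B3LYP-D3(BJ)/def2-SVP, in electronic energy, the D3(BJ) dispersion term lowers the barrier, counted from the separated molecules, by 8.0 kcal/mol. Then the two levels with their own functionals and basis sets. Set against B3LYP-D3(BJ)/def2-SVP, PBE0-D3(BJ)/def2-TZVP//B3LYP-D3(BJ)/def2-SVP raises the barrier, counted from the separated molecules, by 5.5 kcal/mol, both in electronic energy in the gas phase. Set against B3LYP-D3(BJ)/def2-SVP, ωB97X-D/6-311+G(d,p)//B3LYP-D3(BJ)/def2-SVP raises the barrier, counted from the separated molecules, by 6.5 kcal/mol, both in electronic energy in the gas phase.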